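`C/[C:9](=[CH:8]/[C:1](C(F)(F)F)=[O:3])[O:7][C:2](=O)c1ccccc1F`

Question: what does replacing the 2-fluorophenyl group on C2 with a 3-furyl group do to the step in which C2 moves from O7 to O3?

Start with the structures as drawn. The two reactants are `C/C(=C/C(=O)C(F)(F)F)OC(=O)c1ccccc1F` and `C/C(=C/C(=O)C(F)(F)F)OC(=O)c1ccoc1`, and the step for the 2-fluorophenyl member is `C/[C:9](=[CH:8]/[C:1](C(F)(F)F)=[O:3])[O:7][C:2](=O)c1ccccc1F>>C[C:9](/[CH:8]=[C:1](/C(F)(F)F)[O:3][C:2](=O)c1ccccc1F)=[O:7]`. In both members C2 is a carbonyl carbon bonded to O7 and to the varied ring. O7 sits on C9, which also bears a methyl group. C9 is double-bonded to C8, which carries one hydrogen and is bonded to C1. C1 bears a trifluoromethyl group and the carbonyl oxygen O3. In the step, O3-C2 forms and O7-C2 breaks. C1-C8 rises to a double bond and C9-O7 rises to a double bond, while O3-C1 and C8-C9 each drop to a single bond.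

The 2-fluorophenyl member carries a six-membered carbon ring with fluorine on the ring carbon next to the point of attachment. The 3-furyl member carries a five-membered ring holding one oxygen, and its attachment carbon is bonded to two ring carbons. Everything else is identical, the methyl group and the trifluoromethyl group included. The change therefore sits directly on an atom that gains one bond and loses another.

Three things are open. How high is each barrier? How far have the two bonds at C2 changed at each saddle point? Where does each step end?

For the energies, unless something else is named, an energy here is an electronic energy at ωB97M-V/def2-TZVP on geometries from B3LYP-D3(BJ)/def2-SVP in the gas phase, and a barrier is counted from the reactant at its lowest located minimum. With the ring on C2 exchanged, going from the 2-fluorophenyl member to the 3-furyl member raises the barrier in electronic energy above the reactant at its lowest located minimum at ωB97M-V/def2-TZVP//B3LYP-D3(BJ)/def2-SVP in the gas phase by 3.0 kcal/mol, from 16.2 kcal/mol to 19.2 kcal/mol.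

Now the saddle points. Bond orders are Wiberg bond orders in the IAO basis, at B3LYP-D3(BJ)/def2-SVP. The varied ring stands on C2. The bond to ask about is O3-C2, the new link to that carbon, and then O7-C2, the old one. How far has each come, and how evenly do they change? On position along the path, the transition state is central in both members. Bond by bond, the two members are about the same in the mean share of their change in bond order that the two forming and breaking bonds have made, the share of its change in bond order that O3-C2 has made, the share of its change in bond order that O7-C2 has made and the synchronicity, all at the transition state.

Next, the end of the step. Each side has one ester linkage, one carbon-carbon double bond and one ketone carbonyl. The ketone carbonyl stands on C1 in the reactant and on C9 in the product. For the two members, the reaction energy in electronic energy between the separate, relaxed molecules of the two sides at ωB97M-V/def2-TZVP//B3LYP-D3(BJ)/def2-SVP in the gas phase for the 2-fluorophenyl member, 0.3 kcal/mol, and that for the 3-furyl member, -0.1 kcal/mol, are about the same.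

A second pair of barriers comes from the method that produced the geometries: the barrier in electronic energy above the reactant at its lowest located minimum at B3LYP-D3(BJ)/def2-SVP in the gas phase for the 2-fluorophenyl member, 13.8 kcal/mol, is lower than that for the 3-furyl member, 16.9 kcal/mol.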